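As drawn in `COC(=O)[C:8]1=[C:4](c2cccc(Cl)c2)[CH2:6][C:7](=[O:9])[CH2:1]1>>COC(=O)[C:8]([C:4](c1cccc(Cl)c1)=[CH2:6])=[CH2:1].[C-:7]#[O+:9]`, two bonds have to break, C6-C7 and C1-C7, and no bond has to form between atoms not yet joined: C7 leaves the ring with O9 still attached, as a molecule of carbon monoxide. The reactant is a cyclic ketone with a ring of five carbon atoms and one carbon-carbon double bond in that ring. The ketone carbon C7 bears O9 and has the methylene carbons C1 and C6 as its ring neighbours. C1 is joined to C8 and C6 to C4, and C8 and C4 are the two carbons of the ring double bond. C8 carries a methoxycarbonyl group. C4 carries a phenyl ring with a chlorine at a meta position. With C7 gone, the four remaining ring carbons form an open chain. C8-C1 and C6-C4 rise to double bonds, C7-O9 rises to a triple bond, and C4-C8 drops to a single bond. The organic product is an open-chain diene, and each of its two ends, C1 and C6, is now a methylene carbon in a double bond. 32 reactions that we have computed ourselves make up a card (a summary in numbers, counted over reactions of one class) of this reaction's class: each is, as drawn, a cheletropic loss of carbon monoxide from a cyclic ketone to a diene; all of them start from a 3-cyclopentenone with a chloro, methoxycarbonyl, methyl, phenyl or trifluoromethyl group on one double-bond carbon and an aryl or hetaryl group on the other. From member to member of the card the group on the other double-bond carbon changes. Energies are electronic energies at ωB97M-V/def2-TZVP//B3LYP-D3(BJ)/def2-SVP in the gas phase; a barrier counts from the minimum at the reactant end of the path. The card's median barrier is 57.3 kcal/mol, and eight of ten of its barriers lie between 55.0 kcal/mol and 58.1 kcal/mol. The card checks itself: one member is left out and estimated by the median of the rest, and so each in turn; the mean miss is 0.9 kcal/mol, and 81% of the members are met within two kcal/mol. Estimated from the other members alone, this reaction's barrier is 57.3 kcal/mol. The calculation on this reaction itself puts the barrier at 56.3 kcal/mol. Held against the range that eight in ten of the card's barriers fill, this barrier lies inside it. The estimate is 1.0 kcal/mol too high; this miss is about as large as the card's mean error, 0.9 kcal/mol. The card tells the two breaking bonds by their length: in each of its reactions the shorter one and the longer one; at the saddle point, the card has the shorter breaking bond (C1-C7 here) between 2.07 Å and 2.12 Å in eight of ten reactions and estimates 2.08 Å; calculated: 2.09 Å; the card has the longer breaking bond (C6-C7 here) between 2.13 Å and 2.19 Å in eight of ten reactions and estimates 2.16 Å; calculated: 2.19 Å.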